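`[Au+:3]<-1(<-[C:4](C)#[C:2]1c1ccc(-c2csc(=O)[nH]2)cc1[NH2:1])<-[C:5]1N(C=CN1c1c(cccc1C(C)C)C(C)C)c1c(cccc1C(C)C)C(C)C`

Next to Au3 sit the carbene carbon C5 and the alkyne carbons C2 and C4; C4 carries a methyl group, and C2 carries a benzene ring that holds the amine nitrogen N1 on the neighbouring ring carbon and, further round, a thiazolone ring. Here is the step: `[Au+:3]<-1(<-[C:4](C)#[C:2]1c1ccc(-c2csc(=O)[nH]2)cc1[NH2:1])<-[C:5]1N(C=CN1c1c(cccc1C(C)C)C(C)C)c1c(cccc1C(C)C)C(C)C>>[Au:3]([C:2]1=[C:4](C)[NH2+:1]c2cc(ccc12)-c1[nH]c(sc1)=O)<-[C:5]1N(c2c(cccc2C(C)C)C(C)C)C=CN1c1c(cccc1C(C)C)C(C)C`

Arrows mark ligand atoms that lend electrons to the metal, and neighbouring carbons with arrows are held side-on as one unit. At the start Au3 holds a bis(diisopropylphenyl) imidazolylidene carbene. The step is the closure of a five-membered ring by a neighbouring heteroatom on a gold-bound alkyne. As the drawing has it, C4-N1 forms, and Au3-C4 breaks. Both energies and geometries stem from OrbMol v2, which is a neural network potential. The whole is a cation with one charge, taken without a counterion.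

The forecaster had the structures, the type of step, the method and a remark on the start, but no number. The forecaster took the carbene for a strong donor that kept the gold linear and made the cationic metal a moderate pull on the alkyne, with flanking aryl groups too far from the attack to add much cost. It reckoned that gold would slip toward C2 as the step went on, leaving C4, helped by its methyl group, open to attack. The forecaster judged N1 a weak nucleophile, its lone pair shared with the ring and the thiazolone offering little help from its meta seat, and it reasoned that the rigid aryl-alkyne unit had to bend for N1 to reach C4, which argued for a moderate barrier. It set the new carbon-nitrogen sigma bond and the strong vinyl carbon-gold bond against the lost aniline conjugation and a charge left on a poorly stabilised ammonium centre, and it judged the step only mildly downhill. From that mild drop it placed the saddle point early to central, with the forming bond still long and gold already well slipped, Au3-C4 stretched.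

OrbMol v2 aims to copy ωB97M-V/def2-TZVPD, and a small network trained at this level on similar steps corrected its electronic energies. Now to the energies of the step. The scale is gas-phase electronic energy, from the first minimum, except where stated. The step takes a climb of 17.4 kcal/mol in electronic energy to the saddle point. The barrier comes from a single initial conformer. The guess for the barrier in electronic energy, 14.0 kcal/mol, ended up 3.4 kcal/mol too low. The second minimum sits 1.9 kcal/mol below the first in electronic energy. The guess for the end minus the start in electronic energy, -6.0 kcal/mol, lay 4.1 kcal/mol too low. Zero-point energy is left out of the electronic energies. The same profile holds a barrier that comes to 19.3 kcal/mol in electronic energy for the way back. The calculation then gives 18.8 kcal/mol as the free energy of activation at 298 K and one atmosphere (low modes after Grimme), and the free energy of the step at 298 K comes to 3.1 kcal/mol. Thermal terms stem from the uncorrected potential.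

Now the geometry. C4-N1 moves from 2.29 Å at the top of the barrier to 1.52 Å in the final form. On C4-N1 at the saddle the forecaster offered 2.00 Å, which is 0.29 Å too short. Au3-C4 is 2.24 Å in the starting form, 2.68 Å at the top of the barrier and 3.07 Å in the final form. For Au3-C4 at the transition state the guess stood at 2.62 Å, 0.06 Å too short. At the top of the barrier Au3-C2 reads 2.08 Å; it is 2.27 Å in the starting form and 2.04 Å in the final form. C2-C4 passes from 1.23 Å through 1.26 Å at the top of the barrier to 1.33 Å. The angles at the gold and at C2 finish the picture. At the top of the barrier the angle Au3-C2-C4 comes to 104°; it is 73° in the starting form and 130° in the final form. The angle C5-Au3-C2 moves from 178° at the top of the barrier to 175° in the final form. The remaining steps of the cycle were left out.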